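`C/[C:7](=[CH:4]/O)[C:5](C)(N)[CH:3]=O`

Notes to self, formyl shift. The ring in which the bonds change is C3, C4, C7 and C5: at the saddle point these reacting atoms form a ring of four atoms. The reactant is `C/[C:7](=[CH:4]/O)[C:5](C)(N)[CH:3]=O`. In it C5 carries a methyl group, the amino group and the formyl carbon C3, and C5 is joined to C7, which is double-bonded to C4, the carbon with the hydroxyl group. The product is `C/[C:7]([CH:4](O)[CH:3]=O)=[C:5](/C)N`. Reading one against the other: C3-C4 forms and C5-C3 breaks, so the formyl group moves from C5 across to C4. C5-C7 rises to a double bond, and C7-C4 drops to a single bond. The amino group ends up on an alkene carbon, and the hydroxyl group on a saturated one.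

The saddle point and the minima on both sides were optimised at B3LYP-D3(BJ)/def2-SVP; the other two levels are single points on those geometries. Convention for everything below: energies are given in electronic energy at B3LYP-D3(BJ)/def2-SVP in the gas phase, unless something else is named, and a barrier is counted from the minimum at the reactant end of the path.

Questions to keep in mind. How high is the barrier for moving a formyl group this way? How far does the number differ between these three levels?

Shifts come ahead of the absolute values. Taking the M06-2X single points: in electronic energy in the gas phase, the change from B3LYP-D3(BJ)/def2-SVP to M06-2X/def2-TZVP//B3LYP-D3(BJ)/def2-SVP lowers the barrier, counted from the minimum at the reactant end of the path, by 1.4 kcal/mol. Then the other set of single points: in electronic energy in the gas phase, the change from B3LYP-D3(BJ)/def2-SVP to ωB97M-V/def2-TZVP//B3LYP-D3(BJ)/def2-SVP moves the barrier, counted from the minimum at the reactant end of the path, by 0.8 kcal/mol, which counts as about the same.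

Now the barriers themselves, same order of levels: on the geometries optimised at B3LYP-D3(BJ)/def2-SVP, the saddle point's and those of the minima on both sides, the barrier in electronic energy above the minimum at the reactant end of the path in the gas phase comes to 55.2 kcal/mol at B3LYP-D3(BJ)/def2-SVP, 53.8 kcal/mol at M06-2X/def2-TZVP and 55.9 kcal/mol at ωB97M-V/def2-TZVP.

Reaction energies, kept apart from the barriers. The geometry's own level has a reaction energy in electronic energy between the minima at the two ends of the path at B3LYP-D3(BJ)/def2-SVP in the gas phase that comes to -1.1 kcal/mol. The next value in line is a reaction energy in electronic energy between the minima at the two ends of the path at M06-2X/def2-TZVP//B3LYP-D3(BJ)/def2-SVP in the gas phase that comes to -2.0 kcal/mol. The third entry for my notes is a reaction energy in electronic energy between the minima at the two ends of the path at ωB97M-V/def2-TZVP//B3LYP-D3(BJ)/def2-SVP in the gas phase that comes to -1.9 kcal/mol.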